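`F[C:6]([CH:8]=[CH2:9])=[CH2:2].CC/[CH:7]=[CH:4]/C=O`

Bonds first. C9-C4 forms and C2-C7 forms; these are the two new bonds between the partners. Inside the diene, C9-C8 drops to a single bond and C6-C2 drops to a single bond, while C8-C6 rises to a double bond. In the other partner, C4-C7 drops to a single bond.

The whole step with its labels is `F[C:6]([CH:8]=[CH2:9])=[CH2:2].CC/[CH:7]=[CH:4]/C=O>>CC[C@H:7]1[CH2:2][C:6](F)=[CH:8][CH2:9][C@@H:4]1C=O`. The diene is `F[C:6]([CH:8]=[CH2:9])=[CH2:2]`, with fluorine on C6 and the two methylene ends at C9 and C2. The second molecule is `CC/[CH:7]=[CH:4]/C=O`: C4 bears the aldehyde group, C7 bears the ethyl group. The product `CC[C@H]1CC(F)=CC[C@@H]1C=O` is a six-membered carbocycle, with the ethyl and the aldehyde group on neighbouring carbons and fluorine on the remaining double bond.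

At the saddle point the reacting atoms form a ring of six atoms; the shape is endo, with the diene s-cis. The saddle point and the minima on both sides were optimised at B3LYP-D3(BJ)/def2-SVP, and each of the other levels is a single point on those structures.

Questions to keep for later. How high is the barrier? What does going to each of the other levels do to it? What does the reaction energy come to at each?

A convention for these notes: unless something else is named, an energy here is an electronic energy at B3LYP-D3(BJ)/def2-SVP in the gas phase, and a barrier is counted from the separated molecules.

Shifts come before the barriers, starting with the same functional name minus its added term. Set against B3LYP-D3(BJ)/def2-SVP, B3LYP/def2-SVP//B3LYP-D3(BJ)/def2-SVP raises the barrier, counted from the separated molecules, by 9.9 kcal/mol, both in electronic energy in the gas phase. Next level by name: set against B3LYP-D3(BJ)/def2-SVP, ωB97X-D/def2-SVP//B3LYP-D3(BJ)/def2-SVP raises the barrier, counted from the separated molecules, by 3.6 kcal/mol, both in electronic energy in the gas phase. For the remaining one, set against B3LYP-D3(BJ)/def2-SVP, ωB97M-V/def2-TZVP//B3LYP-D3(BJ)/def2-SVP raises the barrier, counted from the separated molecules, by 6.9 kcal/mol, both in electronic energy in the gas phase.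

Now the barriers, same order. At the geometry's own level the calculation gives a barrier of 13.2 kcal/mol in electronic energy above the separated molecules at B3LYP-D3(BJ)/def2-SVP in the gas phase. The single point next to it has a barrier of 23.1 kcal/mol in electronic energy above the separated molecules at B3LYP/def2-SVP//B3LYP-D3(BJ)/def2-SVP in the gas phase. Then comes a barrier of 16.8 kcal/mol in electronic energy above the separated molecules at ωB97X-D/def2-SVP//B3LYP-D3(BJ)/def2-SVP in the gas phase. The remaining entry is a barrier of 20.2 kcal/mol in electronic energy above the separated molecules at ωB97M-V/def2-TZVP//B3LYP-D3(BJ)/def2-SVP in the gas phase.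

Reaction energies, kept apart from the barriers. The optimisation level yields a reaction energy of -41.5 kcal/mol in electronic energy between the separate, relaxed molecules of the two sides at B3LYP-D3(BJ)/def2-SVP in the gas phase. Its neighbour has a reaction energy of -31.8 kcal/mol in electronic energy between the separate, relaxed molecules of the two sides at B3LYP/def2-SVP//B3LYP-D3(BJ)/def2-SVP in the gas phase. The third value is a reaction energy of -50.1 kcal/mol in electronic energy between the separate, relaxed molecules of the two sides at ωB97X-D/def2-SVP//B3LYP-D3(BJ)/def2-SVP in the gas phase. The fourth is a reaction energy of -43.0 kcal/mol in electronic energy between the separate, relaxed molecules of the two sides at ωB97M-V/def2-TZVP//B3LYP-D3(BJ)/def2-SVP in the gas phase.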